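I begin with what is drawn. `[CH:9]#[N+:4][CH2-:3]` is a three-atom chain: C9 carries one hydrogen and is tied to N4 by a triple bond as drawn, N4 has a formal positive charge, and C3 is a methylene end with a formal negative charge. `CCS[CH:8]=[CH2:5]` is an alkene: C8 carries the ethylthio group, with sulfur bonded straight to it, and C5 is a plain methylene end. Neither molecule is symmetric end to end. That leaves two ways to pair the ends.

Path 2 is this one: `[CH:9]#[N+:4][CH2-:3].CCS[CH:8]=[CH2:5]>>CCS[C@H:8]1[CH:9]=[N:4][CH2:3][CH2:5]1`. Here C9-C8 forms and C3-C5 forms. On this path C9 lands on the sulfur-bearing carbon. Path 1 swaps the partners: `[CH:9]#[N+:4][CH2-:3].CCS[CH:8]=[CH2:5]>>CCS[C@@H:8]1[CH2:3][N:4]=[CH:9][CH2:5]1`. Here C9-C5 forms and C3-C8 forms. On this path C3 lands on the sulfur-bearing carbon. In both, the alkene bond between C5 and C8 drops to a single bond. The products are `CCS[C@H:8]1[CH:9]=[N:4][CH2:3][CH2:5]1` and `CCS[C@H:8]1[CH2:5][CH:9]=[N:4][CH2:3]1`, each drawn as a five-membered ring with a carbon-nitrogen double bond. In the path 2 product C8 is bonded to C9, the carbon of that double bond; in the path 1 product C8 is bonded to C3.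

Here is what the forecaster reasoned from the drawings. The forecaster pictured C9 as the electrophilic end of the chain and C3 as its nucleophilic end, which is probably mistaken, since in a simple nitrile ylide like this one the nucleophilic end is usually the nitrile carbon, C9. It reasoned that sulfur would push density onto C5 and make it the nucleophilic end of the alkene. It argued that path 2 would force C9 onto the carbon that bears sulfur. From its picture of the chain's ends, it judged that this pairing would be electronically mismatched. It thought that the ethylthio group would obstruct the approach on that path. It reasoned that path 1 would keep the approach more open. The forecaster expected that path 1 would have the lower barrier.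

Unless something else is named, an energy here is an electronic energy at ωB97M-V/def2-TZVP on geometries from B3LYP-D3(BJ)/def2-SVP in the gas phase, and a barrier is counted from the separated molecules. On the pairing of ends: the blind forecast that path 1 would have the lower barrier does not hold: the barrier in electronic energy above the separated molecules at ωB97M-V/def2-TZVP//B3LYP-D3(BJ)/def2-SVP in the gas phase on path 1, 6.0 kcal/mol, and that on path 2, 6.6 kcal/mol, are about the same.

How far have the new bonds come at each transition state? Bond orders are Wiberg bond orders in the IAO basis, at B3LYP-D3(BJ)/def2-SVP. I take path 2 now, where the bond at C8 is the one from C9. C9-C8 stands at 23% of its change in bond order at the transition state of path 2, and C3-C5 stands at 26% of its change in bond order. At the transition state of path 2, C3-C5 and C9-C8 are about equally far along. On path 1 the bond at C8 is the one from C3. C3-C8 stands at 23% of its change in bond order at the transition state of path 1, and C9-C5 stands at 27% of its change in bond order. C9-C5 and C3-C8 are about equally far along at the transition state of path 1.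

Now I put both saddle points side by side. The transition state is early in both paths. The two paths are about the same in the mean share of their change in bond order that the two forming bonds have made and the synchronicity, all at the transition state.

I turn to the two heights. The calculation sets them next to each other: the barrier in electronic energy above the separated molecules at ωB97M-V/def2-TZVP//B3LYP-D3(BJ)/def2-SVP in the gas phase of path 2 and that of path 1 lie 0.6 kcal/mol apart, which counts as about the same. Path 1 and path 2 lie too close to name a winner.

Now the products. In the calculation, the reaction energy in electronic energy between the separate, relaxed molecules of the two sides at ωB97M-V/def2-TZVP//B3LYP-D3(BJ)/def2-SVP in the gas phase on path 1, -75.8 kcal/mol, and that on path 2, -76.2 kcal/mol, are about the same. One more computed pair of barriers remains: the barrier in electronic energy above the separated molecules at B3LYP-D3(BJ)/def2-SVP in the gas phase on path 1, 3.8 kcal/mol, and that on path 2, 4.4 kcal/mol, are about the same.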